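Let us start at the reactant end of the path, where the two partners stand as drawn and nothing has changed yet. Here is the whole reaction, with labels on the reacting atoms: `CC(=O)[N-:1]/[N+:4](C)=[N:8]/C.N#CC[C:5]#[CH:6]>>CC(=O)[N:1]1[N:4](C)[N:8](C)[C:5](CC#N)=[CH:6]1`. As drawn, from left to right, this step is a 1,3-dipolar cycloaddition of an azimine to an alkyne.

Take the azimine, `C/[N:8]=[N+:4](\C)[N-:1]C(C)=O`, and read it as a chain of three nitrogens. N1 carries the acetyl group and a formal minus charge. N4, in the middle, carries a methyl group and a formal plus charge. N8, at the other end of the chain, carries the second methyl group. You see a single bond between N1 and N4 and a double bond between N4 and N8.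

Now the alkyne, `[CH:6]#[C:5]CC#N`. C6 is the terminal carbon and bears a hydrogen. C5 is tied to C6 by a triple bond and carries the cyanomethyl group. So the two alkyne carbons are to meet the two ends of the nitrogen chain.

Next, read the right-hand side, `CC(=O)[N:1]1[CH:6]=[C:5](CC#N)[N:8](C)[N:4]1C`. Its ring is five-membered. Trace it with your finger: N1, N4, N8, C5, C6, and back to N1. Two bonds form, N8-C5 and N1-C6. N8-N4 drops to a single bond. C5-C6, drawn triple on the left, is drawn double on the right. The formal charges on N1 and N4 are gone from the drawing, and the cyano group is drawn alike on both sides.

Now for the terms we work in: here the level is B3LYP-D3(BJ)/def2-SVP in the gas phase, energies are told in electronic energy and a barrier is measured from the complex of the two partners, save where something else is named. The bond orders are of Wiberg's kind, in the IAO basis and the charges are IAO charges.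

In the calculation you watch N8 with C5 and N1 with C6: once 26% of the stretch of the path in which the bonds change lies behind, the electronic energy at B3LYP-D3(BJ)/def2-SVP in the gas phase has come to 17.5 kcal/mol above the complex of the two partners; N8-C5 measures 2.46 Å (bond order 0.14), N1-C6 measures 2.26 Å (0.17).

So where does the transition state lie? The transition state comes at 43% of the stretch of the path in which the bonds change.

And how high does it stand? The climb comes out as a barrier that comes to 20.1 kcal/mol in electronic energy above the complex of the two partners at B3LYP-D3(BJ)/def2-SVP in the gas phase. Beside it stands a barrier that comes to 23.6 kcal/mol in electronic energy above the complex of the two partners at ωB97M-V/def2-TZVP//B3LYP-D3(BJ)/def2-SVP in the gas phase.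

Is that transition state early or late, would you say? Early or late is judged here by the bond orders: on average the two forming bonds have come 30% of their way at the transition state (early under 40%, late over 60%), which makes it early; the place on the way, in per cent of the stretch, is a second measure. The path has a single stage.

And further on? Look again at N8 with C5 and N1 with C6: once 51% of the stretch of the path in which the bonds change lies behind, the electronic energy at B3LYP-D3(BJ)/def2-SVP in the gas phase has come to 19.3 kcal/mol above the complex of the two partners; N8-C5 measures 2.16 Å (bond order 0.39), N1-C6 measures 1.98 Å (0.46).

From the point at 51% of that stretch the energy has 65.4 kcal/mol yet to fall to the minimum at the product end of the path. The step has a reaction energy that comes to -46.1 kcal/mol in electronic energy between the minima at the two ends of the path at B3LYP-D3(BJ)/def2-SVP in the gas phase.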